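`C[Si](C)(C)[N:8]=[N+:1]=[N-:3].CN(C)[CH:7]=[CH2:2]`

Let us draw the ring on the board, atom by atom: C7, N8, N1, N3, C2, and back to C7. These five reacting atoms are where everything happens. Three of them come from the silyl azide `C[Si](C)(C)[N:8]=[N+:1]=[N-:3]`, where N8 carries the trimethylsilyl group, N1 is the central nitrogen with the formal positive charge, and N3 is the terminal nitrogen with the formal negative charge. The other two come from the enamine `CN(C)[CH:7]=[CH2:2]`, where C7 bears the dimethylamino group and C2 is the methylene end. The product we write as `CN(C)[C@H:7]1[N:8]([Si](C)(C)C)[N:1]=[N:3][CH2:2]1`.

What must happen is plain from the drawings. N8-C7 forms, joining the silylated nitrogen to the amino-bearing carbon. N3-C2 forms, joining the terminal nitrogen to the methylene carbon. Inside the fragments, C7-C2 drops to a single bond, and N8-N1 drops to a single bond as well, while the two nitrogens N1 and N3 stay doubly bonded in the drawing of the product.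

So we have our questions. Do the two new bonds close as a pair, or one after the other? Where on the path does the transition state lie? How high is it?

We need conventions, so let us fix them once. For energies, barriers are counted from the complex of the two partners; unless something else is named they are given in electronic energy, in the gas phase, at B3LYP-D3(BJ)/def2-SVP. For the electronic bookkeeping, the charges are IAO charges and the bond orders are of Wiberg's kind, in the IAO basis.

Now we walk the path from the reactant end, and we stop at the top of the profile, watching the two gaps across which the fragments face each other. In the calculation, at 38% of the stretch of the path in which the bonds change the electronic energy at B3LYP-D3(BJ)/def2-SVP in the gas phase is 19.9 kcal/mol above the complex of the two partners, with N8-C7 at 2.35 Å (bond order 0.23), N3-C2 at 1.95 Å (0.50). As for where the saddle point sits, the transition state lies at 38% of the stretch of the path in which the bonds change.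

The height of that point is what we wanted next. The profile itself has a 19.9 kcal/mol barrier in electronic energy above the complex of the two partners at B3LYP-D3(BJ)/def2-SVP in the gas phase. Single points on the same geometries yield a 24.2 kcal/mol barrier in electronic energy above the complex of the two partners at ωB97M-V/def2-TZVP//B3LYP-D3(BJ)/def2-SVP in the gas phase.

We carry on toward the product end. What we look at now is the same pair of contacts, the one at the methylene carbon and the one at the amino-bearing carbon, with the ring almost in the shape we drew for the product. The computed path shows that at 97% of the stretch of the path in which the bonds change the electronic energy at B3LYP-D3(BJ)/def2-SVP in the gas phase is 2.7 kcal/mol below the complex of the two partners, with N8-C7 at 1.64 Å (bond order 0.83), N3-C2 at 1.48 Å (0.99).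

That leaves the question of sequence, which we put to the whole path and its two new bonds. Is there one act here or several? The answer is that the path runs in one stage. Within it, along the path N8-C7 lags behind N3-C2.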